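What does a reader see on meeting `O[c:4]1[cH:2][cH:1][cH:7][n:9]1[CH3:3]` beside `O[C:4]1=[N:9][C@H:7]([CH3:3])[CH:1]=[CH:2]1`? The forecaster pictured a methyl group that walks from the ring nitrogen to the neighbouring ring carbon. It reasoned that the methyl carbon would bridge the two atoms at the top of the path. The drawn structures say this much to anyone: C3 is bonded to N9 at the start and to C7 at the finish, N9 and C7 are neighbours in a five-membered ring, and the hydroxy group stands on C4, the other neighbour of N9. C3-N9 breaks and C3-C7 forms.

How costly should such a shift be? The forecaster argued that a migrating methyl group has neither a lone pair nor a pi system to support a bridged arrangement, so the three-centre bonding was thought to be weak. It reasoned further that the ring would give up its cyclic stabilisation along the way. The forecaster thought that the hydroxy group could help the nitrogen as the methyl leaves, and it judged that this help would take only a small amount off the barrier. From all this a very high barrier was expected.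

Where along the path should the summit lie? The forecaster assumed an energetically unfavourable reaction, and it inferred that the transition state would lean toward the product. The bridging carbon was expected to stand at a stretched distance from both partners, and the forecaster concluded that the distance to C7 would be the greater of the two.

What has to be known before anything else is whether the shift is one event or several. In the calculation the path has a single stage, and the saddle point carries a single imaginary frequency of 818i cm-1. Which stretch carries that motion? Here C3-N9 makes up 61% of the stretching of the two forming and breaking bonds in the imaginary mode, while C3-C7 makes up 39% of the stretching of the two forming and breaking bonds in the imaginary mode.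

Now the geometry, bond by bond. The breaking bond starts as C3-N9 measuring 1.45 Å at the reactant end of the path. The optimised saddle point has C3-N9 measuring 1.92 Å at the transition state. On this distance, the forecast of 1.95 Å for C3-N9 was 0.03 Å too long, which counts as a hit. The forming bond is found as C3-C7 measuring 1.98 Å. The forecast of 2.05 Å for C3-C7 was 0.07 Å too long, which counts as a hit. For reference, the finished bond appears as C3-C7 measuring 1.53 Å at the product end of the path.

Lengths alone do not tell how much bonding is left, and a second measure is needed; the bond orders are of Wiberg's kind, in the IAO basis and the charges are IAO charges, at B3LYP-D3(BJ)/def2-SVP. The bridging carbon keeps C3-N9 with a bond order of 0.45 at the transition state and C3-C7 with a bond order of 0.44. What of the ring? Around it one finds N9-C4 with a bond order of 1.37, C7-C1 with a bond order of 1.40 and C1-C2 with a bond order of 1.41, and beside them C2-C4 with a bond order of 1.36. Does charge move during the shift? The nitrogen goes from N9 with a charge of -0.09 e at the reactant end of the path to N9 with a charge of -0.27 e at the transition state. The methyl carbon goes from C3 with a charge of -0.28 e at the reactant end of the path to C3 with a charge of -0.27 e at the transition state.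

How far along is the summit, then? Counted in bond order, C3-N9 stands at 56% of its change in bond order, and C3-C7 stands at 45% of its change in bond order. By the same count, on average the two forming and breaking bonds stand at 50% of their change in bond order. As to where the summit lies: the blind forecast that the transition state would be late does not hold: the saddle point is central.

The remaining question is the energy, and it needs a convention: energies are given in electronic energy at M06-2X/def2-TZVP//B3LYP-D3(BJ)/def2-SVP in the gas phase, unless something else is named, and a barrier is counted from the minimum at the reactant end of the path. Between its two ends the step shows a reaction energy of 4.7 kcal/mol in electronic energy between the minima at the two ends of the path at M06-2X/def2-TZVP//B3LYP-D3(BJ)/def2-SVP in the gas phase. The climb to the saddle point comes out as a barrier of 62.7 kcal/mol in electronic energy above the minimum at the reactant end of the path at M06-2X/def2-TZVP//B3LYP-D3(BJ)/def2-SVP in the gas phase. Set against that figure, the blind forecast of 62.0 kcal/mol for the barrier in electronic energy above the minimum at the reactant end of the path at M06-2X/def2-TZVP//B3LYP-D3(BJ)/def2-SVP in the gas phase was 0.7 kcal/mol too low, which counts as a hit.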